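Look at the reaction as drawn: `CCC[CH2:5][OH:1].CC(C)(Br)[CH:8]=[O:3]>>CCC[CH:5]=[O:1].CC(C)(Br)[CH2:8][OH:3]`. What sits on the reacting atoms? C5 carries a propyl chain, the hydroxyl oxygen O1 and the hydrogen H5, and O1 carries H1. C8 is an aldehyde carbon, double-bonded to O3, and its neighbour is a carbon with a bromine and two methyl groups.

What has to change? H5-C5 breaks and H5-C8 forms. O1-H1 breaks and H1-O3 forms. C5-O1 rises to a double bond, and C8-O3 drops to a single bond. As drawn, from left to right, this step is an uncatalysed transfer of two hydrogens from an alcohol to a carbonyl group.

What would you expect from these structures alone? The forecaster reasoned that the bromine next to the carbonyl would destabilize C8. It thought that the new primary alcohol would relieve this. It expected the products to lie below the reactants. The forecaster argued that a transfer with no metal or acid to polarize the carbonyl would be costly. It reasoned that the bromine would make C8 somewhat more electrophilic and trim that cost, but it expected the tertiary carbon beside C8 to hinder the approach of the alcohol.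

How high is the saddle point, then? Unless something else is named, an energy here is an electronic energy at ωB97M-V/def2-TZVP on geometries from B3LYP-D3(BJ)/def2-SVP in the gas phase and a barrier is counted from the separated molecules. On that footing the calculation gives a barrier of 24.5 kcal/mol above the separated molecules, in electronic energy at ωB97M-V/def2-TZVP//B3LYP-D3(BJ)/def2-SVP in the gas phase. The blind forecast of 33.0 kcal/mol for the barrier in electronic energy above the separated molecules at ωB97M-V/def2-TZVP//B3LYP-D3(BJ)/def2-SVP in the gas phase lies 8.5 kcal/mol over the calculated value.

That figure is the first of several for one and the same saddle point, so now you change the kind of energy. With zero-point energy you get a barrier of 21.7 kcal/mol above the separated molecules, in electronic energy with zero-point energy at ωB97M-V/def2-TZVP//B3LYP-D3(BJ)/def2-SVP in the gas phase. Enthalpy brings a barrier of 21.1 kcal/mol above the separated molecules, in enthalpy at ωB97M-V/def2-TZVP//B3LYP-D3(BJ)/def2-SVP in the gas phase.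

What is the free energy of activation? It is the gap in free energy between the saddle point and the starting molecules, the quantity that enters the rate constant in transition-state theory. Here you find a barrier of 34.2 kcal/mol above the separated molecules, in free energy (harmonic, 1 atm) at ωB97M-V/def2-TZVP//B3LYP-D3(BJ)/def2-SVP in the gas phase. Treat the low modes after Grimme and you have a barrier of 35.4 kcal/mol above the separated molecules, in free energy (low modes after Grimme, 1 atm) at ωB97M-V/def2-TZVP//B3LYP-D3(BJ)/def2-SVP in the gas phase.

What about the standard state? The harmonic treatment, moved to the other standard state, comes to a barrier of 32.3 kcal/mol above the separated molecules, in free energy (harmonic, 1 M) at ωB97M-V/def2-TZVP//B3LYP-D3(BJ)/def2-SVP in the gas phase. The Grimme treatment there stands at a barrier of 33.5 kcal/mol above the separated molecules, in free energy (low modes after Grimme, 1 M) at ωB97M-V/def2-TZVP//B3LYP-D3(BJ)/def2-SVP in the gas phase.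

And where does the step lead? The path ends with a reaction energy that comes to -4.2 kcal/mol between the minima at the two ends of the path, in electronic energy at ωB97M-V/def2-TZVP//B3LYP-D3(BJ)/def2-SVP in the gas phase. You can also quote a reaction energy that comes to -3.1 kcal/mol between the minima at the two ends of the path, in electronic energy at B3LYP-D3(BJ)/def2-SVP in the gas phase. The final figure is a reaction energy that comes to -4.5 kcal/mol between the separate, relaxed molecules of the two sides, in electronic energy at ωB97M-V/def2-TZVP//B3LYP-D3(BJ)/def2-SVP in the gas phase. The blind forecast of -4.0 kcal/mol for the reaction energy in electronic energy between the separate, relaxed molecules of the two sides at ωB97M-V/def2-TZVP//B3LYP-D3(BJ)/def2-SVP in the gas phase lies 0.5 kcal/mol over the calculated value and counts as a hit.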